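`CO[CH:8]=[C:4]=O.CC(C)[CH:6]=[C:9]=O`

Which bonds have to be made and which broken among C8, C4, C6 and C9 in `CO[CH:8]=[C:4]=O.CC(C)[CH:6]=[C:9]=O>>CO[C@H:8]1[C:4](=O)[C@H:6](C(C)C)[C:9]1=O`?

The step drawn here, read from left to right, is a [2+2] cycloaddition of two ketenes to a cyclobutane-1,3-dione.

What are the two molecules on the left? The first, `CO[CH:8]=[C:4]=O`, is a ketene in which C8 is double-bonded to C4, and C4 is double-bonded to an oxygen. The second, `CC(C)[CH:6]=[C:9]=O`, is a ketene in which C6 is double-bonded to C9, and C9 is double-bonded to an oxygen.

Which bonds change between the two sides? The new bonds are C8-C9 and C4-C6, and each links one ketene to the other. C8-C4 drops to a single bond, and C6-C9 drops to a single bond. The drawing shows no bond lost outright.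

What stands on the right? The product, `CO[C@H:8]1[C:4](=O)[C@H:6](C(C)C)[C:9]1=O`, is a single molecule with a four-membered ring, which runs C8, C4, C6, C9 and back to C8. C4 and C9 are its two ketone carbons, and C8 and C6 lie between them.

What sits at the reacting atoms? C8 carries a methoxy group and one hydrogen, and C6 carries an isopropyl group and one hydrogen. Both are drawn as stereocentres in the product.

Reaction energies are differences between the separate, relaxed molecules of the two sides; both levels are run on one set of geometries, from B3LYP-D3(BJ)/def2-SVP; the comparison is of electronic energies in the gas phase.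

The reaction energy of this step is -29.4 kcal/mol at B3LYP/def2-SVP, -35.3 kcal/mol at B3LYP-D3(BJ)/def2-SVP: the reaction energy shifts by -5.9 kcal/mol.

Over 52 counted steps of this class, shifts run from -7.9 kcal/mol to -5.2 kcal/mol in eight cases of ten, with a median of -7.3 kcal/mol; this step is not among those counted; it lies inside that span.

For a further step in this class, take 7.3 kcal/mol off its reaction energy at B3LYP/def2-SVP to estimate the one at B3LYP-D3(BJ)/def2-SVP, give or take 2.1 kcal/mol, as far as that span reaches from the median; it is the shift's spread that the margin measures: how near either level comes to the true value is another matter.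

Applied to this step, the rule turns -29.4 kcal/mol into -36.7 kcal/mol (less 7.3 kcal/mol); the value computed at B3LYP-D3(BJ)/def2-SVP is -35.3 kcal/mol, 1.4 kcal/mol away, inside the margin.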